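`CC(=O)c1ccc([C:9]([N-:1][N+:4]#[C:3]C)=[O:5])cc1`

A methyl group sits on C3, and a benzene ring carrying an acetyl group in the para position sits on C9, in `CC(=O)c1ccc([C:9]([N-:1][N+:4]#[C:3]C)=[O:5])cc1>>CC(=O)c1ccc(-[c:9]2[n:1][n:4][c:3](C)[o:5]2)cc1`. The step drawn here, read from left to right, is a ring closure of an N-acyl nitrile imine to a 1,3,4-oxadiazole.

What stands on the left? A neutral molecule whose reacting atoms form an open chain from O5 through C9, N1 and N4 to C3. C9-O5 is a carbonyl double bond. N1 bears a formal negative charge and N4 a formal positive one, on adjacent atoms. C3-N4 is drawn as a triple bond.

What stands on the right? The oxadiazole, a neutral molecule with a five-membered ring of one oxygen, two nitrogen and two carbon atoms. Its drawing carries no formal charge anywhere. Both sides hold the same atoms.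

Which bond is new? C3-O5 forms, joining the two ends of the chain, and this closes the ring. It is the one bond on the right with no counterpart on the left.

Which bonds are gone? None: no bond breaks between the labelled atoms.

What becomes of the bonds along the chain? With the ring written in localised double bonds, C9-O5 drops to a single bond, N1-C9 rises to a double bond and C3-N4 drops to a double bond. The formal charges on N1 and N4 are gone on the right.

Everything here is at B3LYP-D3(BJ)/def2-SVP in the gas phase, the geometries and harmonic frequencies too; the two reaction energies told here are taken between the reactant and the product, each at its lowest located minimum, as the product side's energy less the reactant side's; in this class one molecule becomes another. This step's reaction energy: -31.8 kcal/mol in electronic energy, -30.0 kcal/mol with zero-point energy; the correction is +1.8 kcal/mol. The correction is a change in zero-point energy, the energy that every vibration keeps even at absolute zero: no molecule is gained or lost here, so the correction reflects stiffer or softer vibrations, not more or fewer of them. For the 14,077 computed steps of whatever class in which one molecule becomes another, the largest with 26 non-hydrogen atoms, 0.0 kcal/mol is the median correction, and from -0.9 kcal/mol to +1.8 kcal/mol lie four in five; for a step whose class is not counted, that gives: the electronic reaction energy as it stands, margin 1.8 kcal/mol. For the 134 steps counted in this class alone the correction has a median of +1.6 kcal/mol and spans +1.5 kcal/mol to +1.9 kcal/mol in four cases of five; this step's own correction lies inside that range. For a further step of the class: add 1.6 kcal/mol to its electronic reaction energy to obtain the one with zero-point energy; margin 0.3 kcal/mol (how far that range reaches from its median); the margins told here describe the correction's spread, not the reaction energy's accuracy. Worked on this step, the rule by the count of molecules keeps -31.8 kcal/mol; computed: -30.0 kcal/mol; 1.8 kcal/mol apart, inside the count's margin of 1.8 kcal/mol. Worked with the class's median, -31.8 kcal/mol plus 1.6 kcal/mol comes to -30.2 kcal/mol, 0.2 kcal/mol from the computed -30.0 kcal/mol, inside the class's margin of 0.3 kcal/mol; of the two the class's rule lands nearer. With the geometries unchanged, a better level, ωB97M-V/def2-TZVP, gives this step an electronic reaction energy of -39.9 kcal/mol.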